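`C[C:3](=[O:5])[N:7](c1ccc(Cl)cc1)[SiH3:8]`

This discussion keeps to one case and to the bonds at its centre. As drawn, N7 carries three groups: an unsubstituted silyl group through Si8, a para-chlorophenyl ring, and the carbonyl carbon C3. C3 bears a methyl group and is double-bonded to O5, and O5 has no other neighbour on the left of the scheme. The reaction as drawn is `C[C:3](=[O:5])[N:7](c1ccc(Cl)cc1)[SiH3:8]>>C/[C:3]([O:5][SiH3:8])=[N:7]\c1ccc(Cl)cc1`.

As drawn, from left to right, this step is a 1,3-shift of a silyl group from nitrogen to oxygen. On the right of the scheme, O5 holds Si8, and N7 is left with the ring and C3. Si8-O5 forms and Si8-N7 breaks; in the drawing, C3-O5 drops to a single bond and N7-C3 rises to a double bond.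

From these structures one would expect Si8 to be bonded to N7 and O5 at once in a cyclic arrangement. The forecaster reasoned that the strong binding of silicon to oxygen would make Si8-O5 change ahead of Si8-N7, and that Si8-N7 would let go only once that arrangement stood. The forecaster argued that the para-chlorophenyl ring would ease the departure of Si8 from N7. A methyl group on C3 was thought to keep O5 reasonably nucleophilic. The forecaster guessed a value for the barrier from these effects. The transition state should lie near the middle of the path, and the passage should run through one transition state with no intermediate.

The path can now be followed from its reactant end. Barriers are counted from the minimum at the reactant end of the path; unless something else is named they are given in electronic energy, in the gas phase, at B3LYP-D3(BJ)/def2-SVP. By bond order is meant the Wiberg bond order in the IAO basis. The bonds to watch are Si8-O5 and Si8-N7. 25% into the stretch of the path in which the bonds change, the electronic energy at B3LYP-D3(BJ)/def2-SVP in the gas phase stands at 7.0 kcal/mol above the minimum at the reactant end of the path; Si8-O5 is 2.13 Å long (bond order 0.24), Si8-N7 is 1.90 Å long (0.66).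

Where does the transition state lie? The transition state comes at 45% of the stretch of the path in which the bonds change. The blind forecast that the transition state would be central holds: the two forming and breaking bonds have made 52% of their change in bond order at the transition state, on average: by that measure (under 40% early, over 60% late) it is central; where it lies on the way, in per cent of the stretch, is another measure.

How high is the barrier? The calculation gives a barrier of 10.7 kcal/mol in electronic energy above the minimum at the reactant end of the path at ωB97M-V/def2-TZVP//B3LYP-D3(BJ)/def2-SVP in the gas phase. The path's own figure is a barrier of 12.3 kcal/mol in electronic energy above the minimum at the reactant end of the path at B3LYP-D3(BJ)/def2-SVP in the gas phase. The blind forecast of 22.0 kcal/mol for the barrier in electronic energy above the minimum at the reactant end of the path at B3LYP-D3(BJ)/def2-SVP in the gas phase lies 9.7 kcal/mol over the calculated value.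

Do Si8-O5 and Si8-N7 change together or one after the other? Si8-O5 is half changed at 40% of the stretch of the path in which the bonds change, and Si8-N7 is half changed at 47% of that stretch. The blind forecast that Si8-O5 would change before Si8-N7 along the path has the numbers leaning in its favour: they put Si8-O5 ahead, though not by enough on every measure for a firm call. Regarding the shape of the path, the forecast that the path would run in one stage holds: along the path the bonds change in one stage.

Si8-O5 and Si8-N7 remain the bonds to read. 99% into the stretch of the path in which the bonds change, the electronic energy at B3LYP-D3(BJ)/def2-SVP in the gas phase stands at 4.4 kcal/mol above the minimum at the reactant end of the path; Si8-O5 is 1.74 Å long (bond order 0.70), Si8-N7 is 2.56 Å long (0.12). For the step as a whole the calculation finds a reaction energy of 2.6 kcal/mol in electronic energy between the minima at the two ends of the path at B3LYP-D3(BJ)/def2-SVP in the gas phase.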